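Let us start with the bonds, and put the whole step on the board so we can read them off: `Cc1cc(-c2cc(F)cc(F)c2)c[n:5][c:7]1[N:2]=[N+:8]=[N-:4]>>Cc1cc(-c2cc(F)cc(F)c2)c[n:5]2[c:7]1[n:2][n:8][n:4]2`. One new bond has to be made, N5-N4, and no bond breaks in the drawing. The azide group stands on C7, and C7 is bonded to the ring nitrogen N5, so the terminal nitrogen N4 can close onto N5 and make a ring. In the drawn product, C7-N2 rises to a double bond. The reactant carries a formal plus on N8 and a formal minus on N4, and the product carries no formal charges. The product has a five-membered ring of four nitrogens and one carbon, fused to the six-membered ring, and the methyl and difluorophenyl groups simply come along.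

The step drawn here, read from left to right, is an azide-tetrazole ring closure.

Our structures, the saddle point and the minima on both sides, are optimised at B3LYP-D3(BJ)/def2-SVP. Every other level on the board is a single point on those structures. So what do we want to ask? How high is the barrier to closing N5-N4, and how far does that number differ from level to level? What happens to the reaction energy across the same levels?

As our convention, unless something else is named, an energy here is an electronic energy at B3LYP-D3(BJ)/def2-SVP in the gas phase and a barrier is counted from the reactant at its lowest located minimum.

We begin with the change of basis set. Set against B3LYP-D3(BJ)/def2-SVP, B3LYP-D3(BJ)/6-31G(d)//B3LYP-D3(BJ)/def2-SVP lowers the barrier, counted from the reactant at its lowest located minimum, by 2.7 kcal/mol; both barriers are in electronic energy in the gas phase. Then we change the functional on the original basis set. Set against B3LYP-D3(BJ)/def2-SVP, PBE0-D3(BJ)/def2-SVP//B3LYP-D3(BJ)/def2-SVP moves the barrier, counted from the reactant at its lowest located minimum, by 0.2 kcal/mol: the two values count as about the same; both barriers are in electronic energy in the gas phase.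

With the shifts on the board, we write the barriers themselves beside them: keeping the structures of the saddle point and of the minima on both sides as B3LYP-D3(BJ)/def2-SVP gave them, the barrier in electronic energy above the reactant at its lowest located minimum in the gas phase is 20.2 kcal/mol at B3LYP-D3(BJ)/def2-SVP, 17.5 kcal/mol at B3LYP-D3(BJ)/6-31G(d) and 20.4 kcal/mol at PBE0-D3(BJ)/def2-SVP.

Now we turn to the step as a whole, reactant against product. For the level of the geometry, we write down a 1.2 kcal/mol reaction energy between the reactant and the product, each at its lowest located minimum, in electronic energy at B3LYP-D3(BJ)/def2-SVP in the gas phase. Next to it goes a -2.3 kcal/mol reaction energy between the reactant and the product, each at its lowest located minimum, in electronic energy at B3LYP-D3(BJ)/6-31G(d)//B3LYP-D3(BJ)/def2-SVP in the gas phase. The last entry in the column is a -3.1 kcal/mol reaction energy between the reactant and the product, each at its lowest located minimum, in electronic energy at PBE0-D3(BJ)/def2-SVP//B3LYP-D3(BJ)/def2-SVP in the gas phase.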